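What barrier does the calculation give for the step below, and what margin belongs on a further reaction of its class?

In `CC(=O)/[CH:2]=[CH:5]\[O:8][CH2:6][C:9]#[CH:4]>>CC(=O)[C@H:2]([CH:4]=[C:9]=[CH2:6])[CH:5]=[O:8]`, an acetyl group sits on C2 and the ether oxygen O8 sits on C5, at the two ends of a carbon-carbon double bond. The step drawn here, read from left to right, is a propargyl Claisen-type [3,3]-sigmatropic rearrangement to an allene.

The reactant is an open chain with no ring and no stereocentre. Its double bond, C2-C5, carries one hydrogen at each end, and O8 stands cis to the acetyl group across it. O8 links C5 to the propargyl part of the molecule. C6 is a methylene carbon bonded to O8 and to C9, and C9 is joined by a triple bond to C4, the terminal alkyne carbon, which bears one hydrogen. The reacting atoms are the six of this chain: C2, C5, O8, C6, C9 and C4. The acetyl group stands outside the chain, on C2, and none of its own bonds changes. At the saddle point the six reacting atoms form a ring of six atoms.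

One bond forms, C2-C4, joining the two ends of the chain, and one breaks, O8-C6. The other four bonds of the chain change order. C5-O8 rises to a double bond, C2-C5 drops to a single bond, C6-C9 rises to a double bond, and C9-C4, a triple bond in the reactant, is a double bond in the product. The product is again an open chain. C2 is now a stereocentre that bears a hydrogen, the acetyl group, a new formyl group made up of C5 and O8, and a new allenyl group running through C4 and C9 to its methylene end, C6.

Both barriers count from the reactant at its lowest located minimum, at B3LYP-D3(BJ)/def2-SVP, with geometries and harmonic frequencies of that level, as an ideal gas at 298.15 K and 1 atm; in this class one molecule passes through the saddle point. A Gibbs free energy of activation adds to the electronic barrier the changes in zero-point energy, thermal enthalpy and, times minus the temperature, entropy. This reaction's barrier: 27.3 kcal/mol in electronic energy, 27.2 kcal/mol in free energy; the correction is -0.1 kcal/mol. 177 reactions counted for the class: a median correction of -0.6 kcal/mol, four in five between -1.4 kcal/mol and +0.5 kcal/mol; here it lies inside that range. A margin of 1.1 kcal/mol around the electronic barrier less 0.6 kcal/mol took in at least four in five of these reactions: keep it for a further reaction. What the median correction gives here, 26.7 kcal/mol, misses the computed 27.2 kcal/mol by 0.5 kcal/mol: inside the margin.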